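The question: how high is the barrier of the step `COC(OC)[C@:5]1(C(F)(F)F)[CH2:1][C:6](=O)[O:7]1>>COC(OC)[C:5](C(F)(F)F)=[CH2:1].O=[C:6]=[O:7]`, and how far does that barrier differ from one setting to another?

C5 carries a trifluoromethyl group and a dimethoxymethyl group, and its two remaining bonds go to C1 and O7. The carbon of the dimethoxymethyl group holds two methoxy groups and one hydrogen. It stands directly on C5, as does the carbon of the trifluoromethyl group with its three fluorines. C1 is a methylene carbon, with two hydrogens and no substituent, and it links C5 to C6. C6 is a carbonyl carbon, and its single bond to O7 makes it the carbonyl carbon of a lactone. O7 is the ring oxygen and closes the path back to C5. The reactant is therefore a four-membered lactone, and C5 is its one stereocentre.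

On the right of the arrow stand two molecules, the alkene `[CH2:1]=[C:5](C(OC)OC)C(F)(F)F` and carbon dioxide, `O=[C:6]=[O:7]`. From the two sides the bond changes can be read directly. Two bonds break: C1-C6 and C5-O7. C1-C5 rises to a double bond, and O7-C6 rises to a double bond. C1-C6 and C5-O7 lie opposite each other in the ring, and so do C1-C5 and O7-C6, so every ring bond changes in this one step. The carbonyl oxygen stays on C6, and C6 leaves with it and with O7 as carbon dioxide. C1 keeps its two hydrogens and becomes the methylene end of the alkene. C5 keeps both of its groups, no bond inside either group changes, and the stereocentre is gone in the alkene. What the drawings leave open is the energy of the saddle point between these two sides.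

No structure was relaxed in a solvent: each number there rests on single points at the gas-phase geometries and is set against the gas phase; energies are electronic, at B3LYP-D3(BJ)/def2-SVP, the barrier counted from the minimum at the reactant end of the path; 0.5 kcal/mol or less counts as about the same.

In the calculation this step has a barrier of 41.4 kcal/mol in the gas phase.

The conductor-like model raises the barrier by 0.1 kcal/mol in acetonitrile and raises it by 0.1 kcal/mol in toluene: both count as about the same as in the gas phase.

SMD raises the barrier by 0.4 kcal/mol in acetonitrile and raises it by 0.2 kcal/mol in toluene: both count as about the same as in the gas phase.

For each solvent the two continuum models, the conductor-like one and SMD, give barriers within 0.5 kcal/mol of each other.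

The charges are IAO charges.

The labelled atoms are the methylene carbon C1, the substituted ring carbon C5, the carbonyl carbon C6 and the ring oxygen O7; at them C1-C6 and C5-O7 break, and C1-C5 and O7-C6 each rise to a double bond.

At the transition state the labelled atoms bear 0.26 e more charge, signs aside, than at the reactant end of the path.

Of every 100 steps computed alike whose labelled atoms bear over 0.10 e more charge, signs aside, at the transition state, acetonitrile in the conductor-like model lowers the barrier in 64, leaves it about the same in 20 and raises it in 16: this step is one of the 20 with about the same barrier; in SMD acetonitrile leaves this step's barrier about the same.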